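A: In `C[C@@H:7]1[CH:3]=[C:6](c2ccccc2)[O:9]1>>C/[CH:7]=[CH:3]/[C:6](c1ccccc1)=[O:9]` the one bond that has to be broken is O9-C7, and no bond has to be made between atoms that were apart.
B: What does the left side show?
A: A four-membered ring of O9, C7, C3 and C6, with one double bond in it, between C6 and C3. C6 carries the phenyl group, and C7 carries the methyl group and a hydrogen. C3 carries a hydrogen.
B: And the right side?
A: An open chain: the methyl group on C7, then C3, then C6, then O9 at the end as a ketone oxygen, with the phenyl group still on C6.
B: Which bond orders differ?
A: O9-C6 rises to a double bond. C3-C7 rises to a double bond. C6-C3 drops to a single bond.
B: Count the double bonds outside the phenyl group. One on the left, two on the right. What pays for the extra one?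
A: O9-C7 is lost, and the electron count balances with one extra double bond in the chain.
B: Does any hydrogen have to move?
A: No hydrogen moves in the drawing: C3 and C7 each keep theirs.
B: And C7 itself?
A: C7 is a stereocentre on the left and a doubly bonded carbon on the right. The drawn product has the methyl group and the benzoyl group trans across C3-C7.
B: So opening the ring is the whole change, and four atoms carry it. How high is the barrier to that opening?
A: Each number in a solvent rests on single points at the gas-phase geometries, in electronic energy at B3LYP-D3(BJ)/def2-SVP, and is set against the gas phase; the barrier is counted from the minimum at the reactant end of the path; up to 0.5 kcal/mol counts as about the same. The calculation gives this ring opening a barrier of 23.0 kcal/mol in the gas phase.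
B: In the conductor-like model acetonitrile lowers the barrier by 1.6 kcal/mol and toluene lowers it by 0.9 kcal/mol.
A: In SMD acetonitrile lowers the barrier by 1.3 kcal/mol and toluene lowers it by 0.6 kcal/mol.
B: Which of the two continuum models is used, the conductor-like one or SMD, moves the barrier by no more than 0.5 kcal/mol for either solvent.
A: By charge is meant the IAO charge.
B: The labelled atoms are the ring atoms O9, C7, C3 and C6 of the reactant as drawn, where O9-C7 breaks, O9-C6 rises to a double bond, C3-C7 rises to a double bond and C6-C3 drops to a single bond.
A: Signs aside, the labelled atoms bear 0.17 e more charge at the transition state than at the reactant end of the path.
B: Of every 100 steps computed alike whose labelled atoms bear over 0.10 e more charge, signs aside, at the transition state, acetonitrile in the conductor-like model lowers the barrier in 64, leaves it about the same in 21 and raises it in 15: this step is one of the 64 with the lower barrier; in SMD acetonitrile lowers this step's barrier.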